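We start at the reactant end of the path and put the whole step on the board: `CC[C@@:5]1(c2ccc(Cl)cc2)[CH2:8][C:1](=O)[O:2]1>>CC[C:5](c1ccc(Cl)cc1)=[O:2].O=[C:1]=[CH2:8]`. The molecule on the left is a four-membered ring. Let us walk around it. C5 carries an ethyl group and a para-chlorophenyl group and has no hydrogen; its two remaining bonds run to the ring oxygen O2 and to the methylene carbon C8. C8 is joined on its other side to C1, the carbonyl carbon, and C1 closes the ring through O2. The carbonyl oxygen on C1 stands outside the ring.

On the right of the arrow we have two molecules, and the ring atoms have divided into two pairs. C5 and O2 are now the carbonyl group of a ketone that still holds the ethyl and chlorophenyl groups. C1 and C8 are the two carbons of the ketene, with the carbonyl oxygen still on C1. Reading across the arrow, C8-C5 breaks and O2-C1 breaks. C8-C1 rises to a double bond, and C5-O2 rises to a double bond.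

The step drawn here, read from left to right, is a [2+2] cycloreversion of a beta-lactone to a ketene and a carbonyl compound.

This leaves us three things to ask of the path. How high does it go? Where on it does the transition state lie? And do C8-C5 and O2-C1 change together or one after the other?

Two conventions go on the board now, for the energies and for the bonds. Barriers are counted from the minimum at the reactant end of the path; unless something else is named they are given in electronic energy, in the gas phase, at B3LYP-D3(BJ)/def2-SVP. The bond orders are of Wiberg's kind, in the IAO basis and the charges are IAO charges.

We begin with the ring itself and put our eyes on the two bonds that have to break, along with the energy beside them. In the calculation, at 1% of the stretch of the path in which the bonds change the electronic energy at B3LYP-D3(BJ)/def2-SVP in the gas phase is 15.3 kcal/mol above the minimum at the reactant end of the path, with C8-C5 at 1.64 Å (bond order 0.92), O2-C1 at 1.39 Å (0.99).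

Next we move along the path and look for its highest point, where the same distances and bond orders are the ones to read. Where does it come? The transition state comes at 58% of the stretch of the path in which the bonds change. Judged by how far the bond changes have come, the transition state is central. We go back to the same pairs of atoms, C8 with C5 and O2 with C1. On the computed path, at 58% of the stretch of the path in which the bonds change the electronic energy at B3LYP-D3(BJ)/def2-SVP in the gas phase is 47.8 kcal/mol above the minimum at the reactant end of the path, with C8-C5 at 2.43 Å (bond order 0.28), O2-C1 at 1.60 Å (0.62). The point at 58% of that stretch is not the path's end: its energy stands 26.8 kcal/mol above the minimum at the product end of the path. The step has a reaction energy in electronic energy between the minima at the two ends of the path at B3LYP-D3(BJ)/def2-SVP in the gas phase that comes to 21.0 kcal/mol.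

How high is the step as a whole? The calculation assigns it a barrier in electronic energy above the minimum at the reactant end of the path at B3LYP-D3(BJ)/def2-SVP in the gas phase that comes to 47.8 kcal/mol. Beside that stands a barrier in electronic energy above the minimum at the reactant end of the path at ωB97M-V/def2-TZVP//B3LYP-D3(BJ)/def2-SVP in the gas phase that comes to 54.7 kcal/mol.

Now we set the two breaking bonds side by side. Along the path the bonds change in one stage. Each bond has its own mark on the stretch: C8-C5 is half changed at 45% of the stretch of the path in which the bonds change, and O2-C1 is half changed at 64% of that stretch. At the transition state, O2-C1 is less advanced than C8-C5.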